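On seeing `CC[C:1]1(CC)[N:9]=[N:6][CH2:8][S:5]1>>CC[C-:1](CC)[S+:5]=[CH2:8].[N:9]#[N:6]`, the forecaster's first thought went to the dinitrogen leaving the ring.

The step drawn here, read from left to right, is a loss of dinitrogen from a 2,5-dihydro-1,3,4-thiadiazole to a reactive thiocarbonyl ylide, which goes on to a thiirane in the Barton-Kellogg olefination.

What do the structures show? The ring of `CC[C:1]1(CC)[N:9]=[N:6][CH2:8][S:5]1` has five members. C1 carries two ethyl groups and is bonded to S5 and N9. C8 is a bare methylene between S5 and N6. The two nitrogens are joined by a double bond in the ring. Two ring bonds break, C8-N6 and N9-C1, and the nitrogens leave as `N#N`. What remains is `[CH2:8]=[S+:5][C-:1](CC)CC`, drawn with a double bond from S5 to C8, a positive charge on S5 and a negative charge on C1.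

Which of the two breaking bonds should stretch more? The forecaster reasoned that the two ends of the ring would behave unequally. It argued that a quaternary carbon with two ethyl groups would let go of N9 sooner. Negative or radical-like character developing on that carbon beside sulfur should favour the same stretch. The forecaster expected C8-N6 to lag at the methylene end, so N9-C1 should be noticeably longer at the transition state.

How would the saddle point look as a whole? The forecaster pictured both breaking bonds stretched and the nitrogen-nitrogen bond still short of a triple bond. It concluded that the transition state would be central.

How high should the climb be? The forecaster reasoned that the great stability of dinitrogen and the stabilisation of the forming ylide would keep the barrier from being high. It also reasoned that breaking two carbon-nitrogen bonds at once would keep the barrier from being low.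

What do the lengths come to? On the methylene side, the optimised structures have C8-N6 at 1.47 Å at the reactant end of the path and C8-N6 at 2.04 Å at the transition state. The forecast of 2.05 Å for C8-N6 is 0.01 Å longer than the calculated value and counts as a hit.

The side with the two ethyl groups comes next, with N9-C1 at 1.48 Å at the reactant end of the path and N9-C1 at 2.03 Å at the transition state. The forecast of 2.25 Å for N9-C1 is 0.22 Å longer than the calculated value. Side by side, C8-N6 at the transition state, 2.04 Å, and N9-C1, 2.03 Å, are about the same.

The next question needs a measure: by bond order is meant the Wiberg bond order in the IAO basis, by charge the IAO charge, at B3LYP-D3(BJ)/def2-SVP. How far have the two bonds come? The saddle point has C8-N6 with a bond order of 0.47 at the transition state and N9-C1 with a bond order of 0.44. C8-N6 has made 54% of its change in bond order, and N9-C1 has made 56% of its change in bond order. On average the two breaking bonds stand at 55% of their change in bond order. The blind forecast that the transition state would be central holds: the saddle point is central. Along the path the bonds change in one stage, and along the path N9-C1 and C8-N6 change together. Alongside stands a synchronicity of 0.98 at the transition state. Elsewhere in the ring stand C8-S5 with a bond order of 1.21 at the transition state, N6-N9 with a bond order of 2.48 and C1-S5 with a bond order of 1.17.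

What remains is the energy. Energies are given in electronic energy at B3LYP-D3(BJ)/def2-TZVP//B3LYP-D3(BJ)/def2-SVP in the gas phase, unless something else is named, and a barrier is counted from the minimum at the reactant end of the path. For the step as a whole, the calculation gives a 1.5 kcal/mol reaction energy in electronic energy between the minima at the two ends of the path at B3LYP-D3(BJ)/def2-TZVP//B3LYP-D3(BJ)/def2-SVP in the gas phase. The way up to the saddle point is a barrier in electronic energy above the minimum at the reactant end of the path at B3LYP-D3(BJ)/def2-TZVP//B3LYP-D3(BJ)/def2-SVP in the gas phase that comes to 24.7 kcal/mol. The blind forecast of 28.0 kcal/mol for the barrier in electronic energy above the minimum at the reactant end of the path at B3LYP-D3(BJ)/def2-TZVP//B3LYP-D3(BJ)/def2-SVP in the gas phase lies 3.3 kcal/mol over the calculated value.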